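`O=[C:7]1[CH2:1]/[C:9](=C\c2ncco2)[O:2]1`

Two ring bonds have to go: C1-C9 breaks and C7-O2 breaks. That is all it takes to split the four-membered ring of `O=C1C/C(=C\c2ncco2)O1`, drawn with its labels as `O=[C:7]1[CH2:1]/[C:9](=C\c2ncco2)[O:2]1`. The ring is made of C7, C1, C9 and O2, and the two bonds in question lie opposite each other. What stays is C1-C7, which rises to a double bond, and O2-C9, which rises to a double bond as well. The fragments are `C=C=O` and `O=C=Cc1ncco1`, the second of which carries the oxazole ring along untouched.

For someone planning to use this step, the practical question is simple. How high is the hill between the ring and the two fragments? And which of the several numbers that go under that name is meant?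

A convention comes before any figure: barriers are counted from the reactant at its lowest located minimum; unless something else is named they are given in electronic energy, in the gas phase, at ωB97M-V/def2-TZVP//B3LYP-D3(BJ)/def2-SVP. On that footing the calculation finds a barrier of 40.6 kcal/mol in electronic energy above the reactant at its lowest located minimum at ωB97M-V/def2-TZVP//B3LYP-D3(BJ)/def2-SVP in the gas phase.

What happens once the vibrations are counted? As for the zero-point term, going from electronic energy to electronic energy with zero-point energy at B3LYP-D3(BJ)/def2-SVP in the gas phase lowers the barrier, counted from the reactant at its lowest located minimum, by 2.6 kcal/mol. The resulting figure is a barrier of 38.0 kcal/mol in electronic energy with zero-point energy above the reactant at its lowest located minimum at ωB97M-V/def2-TZVP//B3LYP-D3(BJ)/def2-SVP in the gas phase. With the thermal terms added, the step shows a barrier of 38.2 kcal/mol in enthalpy above the reactant at its lowest located minimum at ωB97M-V/def2-TZVP//B3LYP-D3(BJ)/def2-SVP in the gas phase.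

The free energy of activation is the gap in free energy that separates the saddle point from the starting minimum. For this ring opening the computed value is a barrier of 37.8 kcal/mol in free energy (harmonic, 1 atm) above the reactant at its lowest located minimum at ωB97M-V/def2-TZVP//B3LYP-D3(BJ)/def2-SVP in the gas phase. Does the way the soft vibrations are handled matter here? With that treatment the ring opening has a barrier of 37.8 kcal/mol in free energy (low modes after Grimme, 1 atm) above the reactant at its lowest located minimum at ωB97M-V/def2-TZVP//B3LYP-D3(BJ)/def2-SVP in the gas phase. Does the standard state matter here? Referred to the other standard state, the step has a barrier of 37.8 kcal/mol in free energy (harmonic, 1 M) above the reactant at its lowest located minimum at ωB97M-V/def2-TZVP//B3LYP-D3(BJ)/def2-SVP in the gas phase.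

Next comes the choice of method, with the same geometries kept throughout. Side by side, the barrier in electronic energy above the reactant at its lowest located minimum in the gas phase, always with the saddle point and the minima on both sides as optimised at B3LYP-D3(BJ)/def2-SVP, comes to 38.4 kcal/mol at B3LYP-D3(BJ)/def2-SVP, 35.1 kcal/mol at B3LYP-D3(BJ)/def2-TZVP, 40.9 kcal/mol at M06-2X/def2-TZVP, 39.8 kcal/mol at ωB97X-D/6-311+G(d,p) and 40.6 kcal/mol at ωB97M-V/def2-TZVP. Each of these can also be read against the method that supplied the geometries. With the bigger basis set alone, set against B3LYP-D3(BJ)/def2-SVP, B3LYP-D3(BJ)/def2-TZVP//B3LYP-D3(BJ)/def2-SVP lowers the barrier, counted from the reactant at its lowest located minimum, by 3.3 kcal/mol, both in electronic energy in the gas phase. Changing the functional goes as follows: set against B3LYP-D3(BJ)/def2-SVP, M06-2X/def2-TZVP//B3LYP-D3(BJ)/def2-SVP raises the barrier, counted from the reactant at its lowest located minimum, by 2.6 kcal/mol, both in electronic energy in the gas phase. For the remaining one, set against B3LYP-D3(BJ)/def2-SVP, ωB97X-D/6-311+G(d,p)//B3LYP-D3(BJ)/def2-SVP raises the barrier, counted from the reactant at its lowest located minimum, by 1.5 kcal/mol, both in electronic energy in the gas phase.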